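Question: what does the step `CC(=O)N(C)[C:1]1=[C:3](C)[CH2:7][S:6](=O)(=O)[CH2:4]1>>CC(=O)N(C)[C:1]([C:3](C)=[CH2:7])=[CH2:4].O=[S:6]=O` do to its bonds, and what stands on each side of it?

In the reactant `CC(=O)N(C)[C:1]1=[C:3](C)[CH2:7][S:6](=O)(=O)[CH2:4]1`, C1 carries a nitrogen that bears a methyl group and an acetyl group, a methyl group sits on C3, S6 bears two doubly bonded oxygens, and C4 and C7 are methylene carbons, each joined to S6.

The step drawn here, read from left to right, is a cheletropic loss of sulfur dioxide from a 3-sulfolene to a diene.

The left-hand molecule is a single five-membered ring of four carbons and one sulfur. C1 and C3 share its carbon-carbon double bond, C3 is joined to C7, and C1 is joined to C4.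

Two molecules stand on the right. The diene `[CH2:7]=[C:3](C)[C:1](=[CH2:4])N(C)C(C)=O` is an open chain of four carbons in the order C4, C1, C3, C7, with C4 and C7 as its methylene ends. The other molecule, `O=[S:6]=O`, is sulfur dioxide: S6 with its two oxygens and with no bond to carbon.

C7-S6 breaks and C4-S6 breaks, two bonds in all. C7-C3 rises to a double bond, and C1-C4 rises to a double bond. C3-C1 drops to a single bond and links the two new double bonds.

By reaction energy is meant the difference between the separate, relaxed molecules of the two sides; both levels are run on one set of geometries, from B3LYP-D3(BJ)/def2-SVP; electronic energies in the gas phase are used throughout.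

This step's reaction energy reads 10.2 kcal/mol at B3LYP-D3(BJ)/def2-SVP and 14.2 kcal/mol at B3LYP-D3(BJ)/def2-TZVP, a shift of +4.0 kcal/mol.

Within the class, over 493 counted steps, the median shift is +4.1 kcal/mol, with eight of ten between +2.3 kcal/mol and +5.6 kcal/mol; among those counted, this step lies inside that span.

With a further step of this class in hand, add 4.1 kcal/mol to the value at B3LYP-D3(BJ)/def2-SVP, and the result estimates that step's reaction energy at B3LYP-D3(BJ)/def2-TZVP; 1.8 kcal/mol is the margin, that span's farthest reach from its median; that margin is on the change of level alone.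

For this step the rule yields 10.2 kcal/mol plus 4.1 kcal/mol, that is 14.3 kcal/mol; the calculation at B3LYP-D3(BJ)/def2-TZVP has 14.2 kcal/mol; the difference, 0.1 kcal/mol, is inside the margin.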